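`CC(C)[C:5]1=[C:6](C(F)(F)F)[CH2:4][N:7]=[N:8][CH2:2]1>>CC(C)[C:5]([C:6](C(F)(F)F)=[CH2:4])=[CH2:2].[N:7]#[N:8]`

`FC(F)(F)O[C:5]1=[C:6](C(F)(F)F)[CH2:4][N:7]=[N:8][CH2:2]1>>FC(F)(F)O[C:5]([C:6](C(F)(F)F)=[CH2:4])=[CH2:2].[N:7]#[N:8]`

The two reactions drawn here belong to one class: read from left to right, each is a retro-Diels-Alder loss of dinitrogen from a 3,6-dihydropyridazine to a diene. In both the isopropyl member and the trifluoromethoxy member, the reactant is a six-membered ring of four carbon atoms and two adjacent nitrogen atoms, with one carbon-carbon double bond and one nitrogen-nitrogen double bond. Read around the ring, N7 is double-bonded to N8, N8 is singly bonded to the methylene carbon C2, C2 is singly bonded to C5, C5 is double-bonded to C6, C6 is singly bonded to the methylene carbon C4, and C4 is singly bonded to N7. A trifluoromethyl group stands on C6 in both reactants. Two bonds break, C4-N7 and C2-N8, each between a methylene carbon and a nitrogen atom. In the same step, N8-N7 rises to a triple bond, C4-C6 rises to a double bond, C5-C2 rises to a double bond, and C6-C5 drops to a single bond. The one group changed from one member to the other stands on C5: an isopropyl group, attached through its methine carbon, in the isopropyl member, and a trifluoromethoxy group, attached through its oxygen atom, in the trifluoromethoxy member. C5 holds neither end of a breaking bond; it is the direct neighbour of C2, the atom that is parted from N8. Each reaction gives two products: dinitrogen, made of N7 and N8, and an open-chain diene whose four-carbon backbone runs C4, C6, C5, C2, with methylene ends at C4 and C2. Either member's barrier starts from the reactant at its lowest located minimum; at 1.0 kcal/mol or less a gap counts as too close to call; no structure is optimised anew for the other kind of energy: geometries and harmonic frequencies are those of B3LYP-D3(BJ)/def2-SVP; every barrier below is computed at B3LYP-D3(BJ)/def2-SVP in the gas phase; the zero-point-corrected energy is the electronic energy plus the zero-point energy of the harmonic vibrations. For the isopropyl member the barrier in electronic energy is 10.7 kcal/mol, for the trifluoromethoxy member it is 9.0 kcal/mol; the trifluoromethoxy member's is the lower by 1.7 kcal/mol. In the zero-point-corrected energy the barrier is 9.0 kcal/mol for the isopropyl member and 7.2 kcal/mol for the trifluoromethoxy member; the trifluoromethoxy member's is the lower by 1.8 kcal/mol. The isopropyl member's barrier moves by -1.7 kcal/mol from electronic energy to the zero-point-corrected energy, the trifluoromethoxy member's by -1.8 kcal/mol; the gap between the two, counted as the trifluoromethoxy member's barrier less the isopropyl member's, changes from -1.7 kcal/mol to -1.8 kcal/mol, by 0.1 kcal/mol. Across 315 counted pairs of 253 reactions in this class, barriers move by 1.8 kcal/mol in the median, gaps by 0.1 kcal/mol, each taken without its sign; in eight of ten pairs the gap moves by 0.3 kcal/mol at most; of the 144 pairs whose gap is called in electronic energy, the order is kept in the zero-point-corrected energy by 131, turned round by none and too close to call for 13; this pair is among those counted. If a further pair of this class is in question, carry the gap over from electronic energy to the zero-point-corrected energy unchanged and allow 0.3 kcal/mol, which covers eight cases of ten; against a gap's 0.1 kcal/mol, a barrier's own median move is 1.8 kcal/mol: twice as much or more; what is counted is how the change of the kind of energy carries through a pair, not the error of the harmonic treatment. With 0.1 kcal/mol, the move of this pair's gap lies within the 0.3 kcal/mol that eight of ten keep; the pair's order holds: the trifluoromethoxy member has the lower barrier in electronic energy and in the zero-point-corrected energy.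

How often such an estimate holds was counted on some computed cases of the class; for further cases it may hold less often.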